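`Clc1ccc([C:1]#[N+:2][S-:9])cc1.CS[C:7]#[CH:8]`

Two new bonds have to be made here, C1-C7 and S9-C8, and the drawing marks none for breaking: `Clc1ccc([C:1]#[N+:2][S-:9])cc1.CS[C:7]#[CH:8]>>CS[c:7]1[c:1](-c2ccc(Cl)cc2)[n:2][s:9][cH:8]1`. C1 carries the chlorophenyl ring and is tied to N2, and N2 carries S9 at the end of a three-atom chain. C7 carries the methylsulfanyl group, and C8 carries its hydrogen. C1 meets C7 and S9 meets C8, so the two ends of that chain close onto the two ends of the alkyne. C1-N2 and C7-C8, drawn triple on the left, stand as ring bonds on the right. The product holds a five-membered ring of three carbons, one nitrogen and one sulfur.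

The step drawn here, read from left to right, is a 1,3-dipolar cycloaddition of a nitrile sulfide to an alkyne.

On which structures are the energies of this step read? The saddle point and the minima on both sides were optimised once, at B3LYP-D3(BJ)/def2-SVP, and every other level named below is a single point on those structures. Two questions stay open. How far does the barrier of this one saddle point differ from level to level, and how far does the reaction energy differ? The level is B3LYP-D3(BJ)/def2-SVP in the gas phase and the energies are given in electronic energy, unless something else is named; a barrier is counted from the separated molecules.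

Which way does the barrier shift at each other level, and by how much? Begin with the level whose name differs by the missing dispersion label. Going from B3LYP-D3(BJ)/def2-SVP to B3LYP/def2-SVP//B3LYP-D3(BJ)/def2-SVP, in electronic energy in the gas phase, raises the barrier, counted from the separated molecules, by 8.9 kcal/mol. Next the name of the basis set changes. Going from B3LYP-D3(BJ)/def2-SVP to B3LYP-D3(BJ)/def2-TZVP//B3LYP-D3(BJ)/def2-SVP, in electronic energy in the gas phase, raises the barrier, counted from the separated molecules, by 2.1 kcal/mol. Then come levels that carry other names altogether. Going from B3LYP-D3(BJ)/def2-SVP to M06-2X/6-311+G(d,p)//B3LYP-D3(BJ)/def2-SVP, in electronic energy in the gas phase, raises the barrier, counted from the separated molecules, by 4.4 kcal/mol. The next of them keeps the basis set of the optimisation. Going from B3LYP-D3(BJ)/def2-SVP to PBE0-D3(BJ)/def2-SVP//B3LYP-D3(BJ)/def2-SVP, in electronic energy in the gas phase, moves the barrier, counted from the separated molecules, by 0.8 kcal/mol, which counts as about the same. One level remains. Going from B3LYP-D3(BJ)/def2-SVP to ωB97M-V/def2-TZVP//B3LYP-D3(BJ)/def2-SVP, in electronic energy in the gas phase, raises the barrier, counted from the separated molecules, by 3.3 kcal/mol.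

With the shifts settled, how high is the barrier itself at each of these levels? In the calculation, keeping the structures of the saddle point and of the minima on both sides as B3LYP-D3(BJ)/def2-SVP gave them, the barrier in electronic energy above the separated molecules in the gas phase is 5.7 kcal/mol at B3LYP-D3(BJ)/def2-SVP, 14.5 kcal/mol at B3LYP/def2-SVP, 7.8 kcal/mol at B3LYP-D3(BJ)/def2-TZVP, 10.1 kcal/mol at M06-2X/6-311+G(d,p), 4.9 kcal/mol at PBE0-D3(BJ)/def2-SVP and 9.0 kcal/mol at ωB97M-V/def2-TZVP.

Now the reaction energies, taken level by level in the same order. What lies between the two sides of the step, from the relaxed reactants to the relaxed ring? The optimisation level itself gives a -79.4 kcal/mol reaction energy in electronic energy between the separate, relaxed molecules of the two sides at B3LYP-D3(BJ)/def2-SVP in the gas phase. Next stand a -69.9 kcal/mol reaction energy in electronic energy between the separate, relaxed molecules of the two sides at B3LYP/def2-SVP//B3LYP-D3(BJ)/def2-SVP in the gas phase and a -76.4 kcal/mol reaction energy in electronic energy between the separate, relaxed molecules of the two sides at B3LYP-D3(BJ)/def2-TZVP//B3LYP-D3(BJ)/def2-SVP in the gas phase. Then come a -78.7 kcal/mol reaction energy in electronic energy between the separate, relaxed molecules of the two sides at M06-2X/6-311+G(d,p)//B3LYP-D3(BJ)/def2-SVP in the gas phase and a -89.9 kcal/mol reaction energy in electronic energy between the separate, relaxed molecules of the two sides at PBE0-D3(BJ)/def2-SVP//B3LYP-D3(BJ)/def2-SVP in the gas phase. The list closes with a -85.8 kcal/mol reaction energy in electronic energy between the separate, relaxed molecules of the two sides at ωB97M-V/def2-TZVP//B3LYP-D3(BJ)/def2-SVP in the gas phase.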